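`N#CC[N:9]=[N+:5]=[N-:8].C[C:4](C1CC1)=[CH2:7]>>C[C@:4]1(C2CC2)[N:8]=[N:5][N:9](CC#N)[CH2:7]1`

`N#CC[N:9]=[N+:5]=[N-:8].C[C:4](C)=[CH2:7]>>C[C:4]1(C)[N:8]=[N:5][N:9](CC#N)[CH2:7]1`

The pair shown is made of two reactions of a single class: from left to right as drawn, a 1,3-dipolar cycloaddition of an azide to an alkene each time.

One group separates the two drawings: on C4 the cyclopropyl member carries a cyclopropyl group, and the methyl member carries a methyl group in that spot. The left-hand side of each reaction is two molecules. One is the azide, with N9 bonded to the cyanomethyl carbon, N5 in the middle and N8 at the end. The other is an alkene, with C7 as its bare methylene end and C4 as the inner carbon, which holds a methyl group and the varied group. The right-hand side of each reaction is one molecule, built on a five-membered ring of C4, N8, N5, N9 and C7. That ring has two bonds the left-hand side lacks: N9-C7 is a new bond, and N8-C4 is a new bond. The C7-C4 double bond drops to a single bond, and N9-N5 drops to a single bond as well. No link between two atoms is gone outright, and the formal charges drawn on N5 and N8 are absent on the right. The varied group sits directly on C4, an atom whose bonds change: on the left it is attached to a carbon of the double bond, and on the right to a ring carbon bonded to N8 and C7.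

The reaction energies compared come from the single level B3LYP-D3(BJ)/def2-SVP, for the gas phase; lower means further towards the negative; at 1.0 kcal/mol or less apart, two reaction energies are too close to call; reactants and products keep the structures optimised at B3LYP-D3(BJ)/def2-SVP, where their harmonic frequencies are computed as well; either member's reaction energy is a difference between the separate, relaxed molecules of the two sides: right-hand side less left-hand side; each free energy is that of ideal gases at 1 atm and 298.15 K; where two molecules become one, the free motion of two is traded for vibration in one, and the entropy so lost puts the reaction energy in free energy above the electronic one. In electronic energy the reaction energy of the cyclopropyl member is -32.9 kcal/mol and that of the methyl member -31.8 kcal/mol: a difference of 1.1 kcal/mol, and the cyclopropyl member lies lower. The cyclopropyl member's reaction energy in free energy amounts to -14.8 kcal/mol, the methyl member's to -14.2 kcal/mol: too close to call, the difference being 0.6 kcal/mol. The difference, the methyl member's reaction energy less the cyclopropyl member's, is what a formal exchange would cost or give: the methyl member's reaction forwards together with the cyclopropyl member's backwards. As the kind of energy changes, the cyclopropyl member's reaction energy shifts by +18.1 kcal/mol, the methyl member's by +17.6 kcal/mol; that takes the difference from +1.1 kcal/mol to +0.6 kcal/mol: a change of 0.5 kcal/mol. The count for this class covers 490 pairs built from 505 reactions: the median sizes are 17.6 kcal/mol for the shift of a reaction energy and 0.4 kcal/mol for the change of a difference; in eight pairs out of ten the change stays at 0.7 kcal/mol or less; of 350 pairs with a lower member in electronic energy, that member is still the lower in free energy in 320, the other one in 1, and the call is too close in 29; this pair was itself counted. On a further pair from this class, the difference in free energy can be put equal to the one in electronic energy, a rule that is off by 0.7 kcal/mol or less eight times out of ten; in 320 of the 350 ranked pairs the lower member stays the same; one reaction energy alone shifts by 17.6 kcal/mol in the median, at least double the 0.4 kcal/mol of a difference; what is measured is the change of the kind of energy, not the error of the harmonic treatment. Held against that rule, this pair's difference changes by 0.5 kcal/mol, within the rule's 0.7 kcal/mol; the ranking that can be given in electronic energy, with the cyclopropyl member lower, is too close to call in free energy.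

How often such an estimate holds was counted on some computed cases of the class; for further cases it may hold less often.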